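`C=[C:1]=[O:4].C[Si](C)(C)[CH:6]=[C:7]=O`

Let us put the two molecules side by side and read off what sits where. The parent ketene is bare: C1 is its central carbon, a methylene end hangs on one side of it, and O4 is the oxygen on the other side. The second ketene differs at one place. Its terminal carbon C6 carries a trimethylsilyl group and one hydrogen, and C6 is doubly bonded to the central carbon C7, which bears the second oxygen. So the silicon sits directly on a reacting atom, while the methylene end sits next to C1. Here is the step as drawn: `C=[C:1]=[O:4].C[Si](C)(C)[CH:6]=[C:7]=O>>C=[C:1]1[O:4][C:7](=O)[C@@H:6]1[Si](C)(C)C`. As drawn, from left to right, this step is a [2+2] cycloaddition of two ketenes to a 4-alkylidene beta-lactone (the diketene type).

We can now draw up the ledger. Two bonds form, C6-C1 and C7-O4. C6-C7 drops to a single bond, and C1-O4 drops to a single bond. The methylene end stays doubly bonded to C1, and the trimethylsilyl group stays on C6. The product as drawn carries a four-membered ring.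

What might we make of this from the structures alone? The forecaster reasoned that the electron-rich C6 should push onto the electron-poor C1. That push should build up zwitterion-like character, with negative charge on O4 and an acylium-like C7. Only then would O4 swing in and close the ring. The forecaster concluded that C6-C1 should run ahead of C7-O4. It reasoned that one transition state would carry the path, and that the path would still show two recognizable stages. The forecaster judged the transition state to be central, since C6-C1 should be substantially formed with the ring still open. On the height, the forecaster thought the silyl group would make the silylketene less eager to donate from C6. It expected a sluggish partner, with a barrier above that of the parent dimerization.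

Now we leave the expectations and walk the path from the reactant end. Before any energy goes on the board, the convention: unless something else is named, an energy here is an electronic energy at B3LYP-D3(BJ)/def2-SVP in the gas phase, and a barrier is counted from the complex of the two partners. By bond order is meant the Wiberg bond order in the IAO basis, by charge the IAO charge.

At each point we want two distances on the board, the one between the two carbons that link up and the one between O4 and C7, each with its bond order. 26% into the stretch of the path in which the bonds change, the electronic energy at B3LYP-D3(BJ)/def2-SVP in the gas phase stands at 22.3 kcal/mol above the complex of the two partners; C6-C1 is 1.99 Å long (bond order 0.34), C7-O4 is 2.52 Å long (0.04).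

Next we ask for the top of the ridge. Where on the path does it stand? The transition state lies at 47% of the stretch of the path in which the bonds change. For this saddle point the calculation finds a barrier in electronic energy above the complex of the two partners at B3LYP-D3(BJ)/def2-SVP in the gas phase that comes to 28.9 kcal/mol. Beside it stands a barrier in electronic energy above the complex of the two partners at ωB97M-V/def2-TZVP//B3LYP-D3(BJ)/def2-SVP in the gas phase that comes to 28.4 kcal/mol. The blind forecast of 27.0 kcal/mol for the barrier in electronic energy above the complex of the two partners at B3LYP-D3(BJ)/def2-SVP in the gas phase lies 1.9 kcal/mol under the calculated value and counts as a hit. As to where the saddle point sits, the blind forecast that the transition state would be central holds: judged by how far the bond changes have come, the transition state is central. Which of the two forming bonds has come the greater distance at that top? At the transition state, C7-O4 is less advanced than C6-C1.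

Now we move on along the path and read the same two distances again. 50% into the stretch of the path in which the bonds change, the electronic energy at B3LYP-D3(BJ)/def2-SVP in the gas phase stands at 28.6 kcal/mol above the complex of the two partners; C6-C1 is 1.67 Å long (bond order 0.73), C7-O4 is 2.23 Å long (0.20). At 50% of that stretch the path is not yet at its end: the energy there lies 46.0 kcal/mol above the minimum at the product end of the path. For the whole step we have a -17.4 kcal/mol reaction energy in electronic energy between the minima at the two ends of the path at B3LYP-D3(BJ)/def2-SVP in the gas phase.

And do the two bonds change together or one after the other? C6-C1 is half changed at 37% of the stretch of the path in which the bonds change, and C7-O4 is half changed at 69% of that stretch. For the sequence of the two, the blind forecast that C6-C1 would change before C7-O4 along the path holds: along the path C6-C1 changes before C7-O4. On the shape of the whole path: the forecast that the path would run in two stages does not hold: along the path the bonds change in one stage.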